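On seeing the open chain `C=CC(C)=C(C)C` beside the ring `CC1=CCC1(C)C`, the forecaster thought of a four-electron ring closure. It reasoned that the two ends of the conjugated chain would rotate toward each other and join. The forecaster argued that a small ring would be built at the price of a conjugated chain, so the closure should cost energy. From this it inferred that the transition state should lie toward the product side, and it pictured the new bond as already developed there yet still stretched beyond a normal single bond. For the barrier the forecaster reasoned from the unsubstituted parent closure. It thought that the alkyl groups and the substituted end of the chain would push the value upward. It also expected the dispersion correction to pull the value back for a compact ring. For the distance between the joining carbons the forecaster pictured a value between a nonbonded contact and a single bond.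

The drawn structures fix what has to happen. In the labelled reaction `C[C:1]([CH:9]=[CH2:4])=[C:3](C)C>>C[C:1]1=[CH:9][CH2:4][C:3]1(C)C`, C3 carries two methyl groups and C4 is a bare methylene end. The bond C3-C4 forms and closes a ring of four atoms, made up of C1, C9, C4 and C3. The bond C1-C3 drops to a single bond, C1-C9 rises to a double bond, and C9-C4 drops to a single bond. The methyl group on C1 stays on a carbon that keeps a double bond in the ring.

The geometry of the saddle point comes next. The calculation gives C3-C4 measuring 2.22 Å at the transition state, against C3-C4 measuring 1.58 Å at the product end of the path. A word on terms is needed here: by bond order is meant the Wiberg bond order in the IAO basis, by charge the IAO charge. The calculation then gives a bond order of 0.55 for C3-C4 at the transition state, and C3-C4 stands at 54% of its change in bond order. Around the rest of the ring it finds a bond order of 1.29 for C1-C3, a bond order of 1.54 for C1-C9 and a bond order of 1.39 for C9-C4. As for the course of these changes, along the path the bonds change in one stage. The charges on the two joining carbons can be followed as well. On the substituted end the calculation gives a charge of 0.02 e on C3 at the reactant end of the path and a charge of 0.06 e on C3 at the transition state. On the methylene end it gives a charge of -0.29 e on C4 at the reactant end of the path and a charge of -0.28 e on C4 at the transition state.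

What remains is the energy, and its convention is stated once: unless something else is named, an energy here is an electronic energy at B3LYP-D3(BJ)/def2-SVP in the gas phase, and a barrier is counted from the minimum at the reactant end of the path. For the closure the calculation gives a barrier of 42.5 kcal/mol in electronic energy above the minimum at the reactant end of the path at B3LYP-D3(BJ)/def2-SVP in the gas phase. For the ring relative to the open chain it gives a reaction energy of 4.0 kcal/mol in electronic energy between the minima at the two ends of the path at B3LYP-D3(BJ)/def2-SVP in the gas phase.

The verdicts can now be taken item by item. On the barrier: the blind forecast of 42.0 kcal/mol for the barrier in electronic energy above the minimum at the reactant end of the path at B3LYP-D3(BJ)/def2-SVP in the gas phase came out 0.5 kcal/mol too low, which counts as a hit. On the length of the new bond: the blind forecast of 2.15 Å for C3-C4 at the transition state came out 0.07 Å too short, which counts as a hit. On the position of the saddle point along the path: the blind forecast that the transition state would be late does not hold: this is a central transition state.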